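`C[C:6]#[N+:2][S-:7].CO[C:8]1=[CH:3]CCCC1=O`

Student: When this nitrile sulfide meets the ring alkene, which bonds change, and how high is the way across?

Tutor: Start with the bonds that have to be made: C6-C8 and S7-C3 are the two new ones in `C[C:6]#[N+:2][S-:7].CO[C:8]1=[CH:3]CCCC1=O>>CO[C@:8]12C(=O)CCC[C@H:3]1[S:7][N:2]=[C:6]2C`. Two further bonds change their drawn order. C6-N2 is drawn as a triple bond on the left and as a double bond on the right. C8-C3 drops to a single bond.

Now read the two partners. In the nitrile sulfide, C6 carries a methyl group and is joined to N2, N2 bears the formal positive charge, and S7 at the far end bears the formal negative charge. In the other partner, C8 carries the methoxy group and stands beside the carbonyl carbon of the ring, and C3 carries one hydrogen. So C6 ends up bonded to C8, S7 ends up bonded to C3, and N2 stays between S7 and C6. The six-membered ring of the alkene remains in the product, and a new five-membered ring is fused to it.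

The step drawn here, read from left to right, is a 1,3-dipolar cycloaddition of a nitrile sulfide to an alkene.

For the path ahead, energies are given in electronic energy at B3LYP-D3(BJ)/def2-SVP in the gas phase, unless something else is named, and a barrier is counted from the complex of the two partners. As for the bonds, by bond order is meant the Wiberg bond order in the IAO basis.

Follow the path from the reactant end and look at the atoms C6 and C8, and S7 and C3: 2% into the stretch of the path in which the bonds change, the electronic energy at B3LYP-D3(BJ)/def2-SVP in the gas phase stands at 9.0 kcal/mol above the complex of the two partners; C6-C8 is 2.69 Å long (bond order 0.03), S7-C3 is 2.85 Å long (0.07).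

Where does the transition state lie along this stretch? The transition state lies at 45% of the stretch of the path in which the bonds change. Judged by how far the bond changes have come, the transition state is early.

How high does it stand? The calculation finds a barrier of 19.8 kcal/mol in electronic energy above the complex of the two partners at B3LYP-D3(BJ)/def2-SVP in the gas phase. Beside it stands a barrier of 21.9 kcal/mol in electronic energy above the complex of the two partners at ωB97M-V/def2-TZVP//B3LYP-D3(BJ)/def2-SVP in the gas phase.

How many stages does the path pass through? The path has a single stage.

Where along the stretch does each new bond reach the midpoint of its change? C6-C8 is half changed at 56% of the stretch of the path in which the bonds change, and S7-C3 is half changed at 52% of that stretch.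

Look again at C6 and C8, and at S7 and C3: 99% into the stretch of the path in which the bonds change, the electronic energy at B3LYP-D3(BJ)/def2-SVP in the gas phase stands at 7.7 kcal/mol below the complex of the two partners; C6-C8 is 1.58 Å long (bond order 0.89), S7-C3 is 2.08 Å long (0.87).

The point at 99% of that stretch is not the path's end: its energy stands 10.6 kcal/mol above the minimum at the product end of the path. The step comes with a reaction energy of -18.3 kcal/mol in electronic energy between the minima at the two ends of the path at B3LYP-D3(BJ)/def2-SVP in the gas phase. This step's reaction energy is better taken from ωB97M-V/def2-TZVP, which on the same geometries gives -28.7 kcal/mol.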